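Here is the molecule you brought: `n1c(Cl)n[c:5]([NH:3][C:1](=[O:6])[N:4]2[CH2:2]CC([C@@H]3[C@H:7]2CCCC3)=O)cc1`. You asked how its central bond turns. Start at the chlorine on the pyrimidine ring, go round that ring to C5, step across to N3, which carries a hydrogen, and arrive at C1, the carbonyl carbon holding O6. The next bond, C1-N4, is the moving part. The motion is a turn about the bond from carbon to nitrogen in a urea. Beyond N4 lies a piperidinone ring, where N4 bonds to the methylene C2 and to the ring-fusion carbon C7, and a cyclohexane ring shares that fusion. Behind energies and geometries stands OrbMol v2, a neural network potential.

A forecaster studied the drawing alone. The forecaster saw that the partial double bond in C1-N4 came from N4 feeding its lone pair into the carbonyl, in competition with N3. N3 also gave electron density to the electron-poor chloropyrimidine, so it was thought to donate less to C1, leaving N4 with more double-bond character than in a fully alkylated urea and the barrier moderate but above that of such a urea. At the saddle point, N4 was pictured as turned out of conjugation and pyramidal, with N3 and the oxygen taking up the slack while the axis stretched. For the end points, the forecaster kept the aryl group on the side of O6 and placed the branched C7 beside the small oxygen, which made the start the lower form. In the final form C7 faced the hydrogen on N3 and C2 faced the oxygen, a cost that an axial ring substituent on C7 was thought to relieve, leaving the end only a little higher.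

Barriers start from the first minimum, in gas-phase electronic energy. The path crosses a saddle point 5.5 kcal/mol above the start. One initial conformer lies behind the barrier. Counted from the start, the final form is 4.5 kcal/mol higher, which leaves 1.0 kcal/mol for the reverse step. The guess for the barrier, 12.5 kcal/mol, turned out 7.0 kcal/mol too high, and the forecast of 0.9 kcal/mol for end minus start turned out 3.6 kcal/mol too low. The potential was built to copy ωB97M-V/def2-TZVPD.

Now follow the atoms around the moving bond. In the starting form C7 stands on the side of O6, and in the final form C2 does. The torsion angle O6-C1-N4-C2 is about 145° in the starting form, 55° at the top of the barrier and about 20° in the final form, and the dihedral angle O6-C1-N4-C7 passes from about -5° through -68° at the top of the barrier to about -110°. At the top of the barrier C7 and C2 straddle the carbonyl plane and lean toward O6. C1-N4 is 1.38 Å in the starting form, 1.43 Å at the top of the barrier and 1.41 Å in the final form. For the axis at the saddle point the forecast came to 1.45 Å, 0.02 Å too long. At the top of the barrier the angle sum at N4 comes to about 330°; it is 352° in the starting form and 342° in the final form. Then step over to the other urea nitrogen. C1-N3 measures 1.37 Å at the top of the barrier, against 1.39 Å in the starting form and 1.38 Å in the final form. The departure from flat about C1-N3 passes from about 5° through about 0° at the top of the barrier to about 10°. Only one of the two ways over the top was followed.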